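Problem. Consider the step `[H]/[N:9]=[C:1](\C)[N:2](C)[CH2:3]N.[H][H]>>C[C:1]([NH2:9])([NH:2]C)[CH2:3]N`. How high is the barrier, and where along the way from reactants to product does the transition state lie? As for the convention, the level is ωB97M-V/def2-TZVP//B3LYP-D3(BJ)/def2-SVP in the gas phase and the energies are given in electronic energy, unless something else is named; a barrier is counted from the separated molecules.

To name the two molecules: partner A is `[H]/[N:9]=[C:1](\C)[N:2](C)[CH2:3]N`, which bears C1, N2, C3 and N9, and partner B is `[H][H]`, which bears Ha and Hb.

Which bonds must change? Reading the drawn structures, C3-N2 breaks and C1-C3 forms, so the aminomethyl carbon moves from nitrogen to the amidine carbon. Hb-Ha breaks, while N2-Hb forms and N9-Ha forms. C1 ends up saturated, carrying a methyl group, the migrated carbon and two amino nitrogens. The reacting atoms form a ring of six at the saddle point.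

What would one expect for the height? The forecaster reasoned that dihydrogen has a strong, nonpolar bond and should be a poor partner for a neutral amidine. It reasoned that the two nitrogens would accept the two hydrogens only reluctantly. A carbon shift in the same transition state was expected to add further cost, so the forecaster expected a very high barrier.

What would one expect for the geometry? The forecaster pictured Ha as proton-like and expected it to be fairly close to the basic N9. It thought that Hb would trail on its way to N2, since N2 should still be partly engaged with the departing C3.

For the climb the calculation gives a barrier of 98.4 kcal/mol in electronic energy above the separated molecules at ωB97M-V/def2-TZVP//B3LYP-D3(BJ)/def2-SVP in the gas phase. On the height: the blind forecast of 85.0 kcal/mol for the barrier in electronic energy above the separated molecules at ωB97M-V/def2-TZVP//B3LYP-D3(BJ)/def2-SVP in the gas phase came out 13.4 kcal/mol too low.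

The optimised saddle point has 2.04 Å for C1-C3 and 1.76 Å for N2-Hb and 1.58 Å for N9-Ha and 2.42 Å for C3-N2 and 0.90 Å for Hb-Ha at the transition state. The forecast of 1.30 Å for N9-Ha came out 0.28 Å too short. For the other nitrogen, the forecast of 1.45 Å for N2-Hb came out 0.31 Å too short.

How far have the bonds changed? Here bond orders are Wiberg bond orders in the IAO basis and charges are IAO charges, at B3LYP-D3(BJ)/def2-SVP. Among the bonds, C3-N2 has covered 88% of the way to its product bond order at the transition state, while Hb-Ha has covered 36% of the way to its product bond order. In the sequence, along the path C3-N2 changes before C1-C3. On average the several forming and breaking bonds stand at 44% of their change in bond order at the transition state, and this is a central transition state.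

In short: a barrier of 98.4 kcal/mol in electronic energy above the separated molecules at ωB97M-V/def2-TZVP//B3LYP-D3(BJ)/def2-SVP in the gas phase; a central transition state.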